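`CC(C)(C)[C@@H]1C[C@:4]2(C)[N:8]=[N:3][C@H:9]1[N:1]=[N:7]2`

Let us begin with what the drawing gives us. C4 carries a methyl group and is joined to a ring methylene, while C9 carries a hydrogen and is joined to the ring carbon that bears the tert-butyl group. Three bridges link C4 and C9: one through N8 and N3, one through N7 and N1, and one through the methylene and the tert-butyl carbon. We write the step out as `CC(C)(C)[C@@H]1C[C@:4]2(C)[N:8]=[N:3][C@H:9]1[N:1]=[N:7]2>>CC(C)(C)[C@@H]1C[C:4](C)=[N:8][N:3]=[CH:9]1.[N:1]#[N:7]`.

The step drawn here, read from left to right, is a retro-Diels-Alder loss of dinitrogen from the bicyclic adduct of an azine and an alkene.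

From the drawing, C4-N7 and N1-C9 break, and N7 and N1 leave as dinitrogen. C4-N8 rises to a double bond, C9-N3 rises to a double bond, and N3-N8 drops to a single bond.

What should this cost, and what should it pay? The forecaster reasoned that two weak carbon-nitrogen single bonds would be traded for the triple bond of dinitrogen and two carbon-nitrogen double bonds. It reasoned that opening the cage should add to this, so the reaction was expected to run strongly downhill. The forecaster argued that the new double bonds would build smoothly as the bridge departs, so the barrier should be low.

Now for energies on the board: unless something else is named, an energy here is an electronic energy at ωB97M-V/def2-TZVP on geometries from B3LYP-D3(BJ)/def2-SVP in the gas phase, and a barrier is counted from the reactant at its lowest located minimum. The calculation arrives at a barrier in electronic energy above the reactant at its lowest located minimum at ωB97M-V/def2-TZVP//B3LYP-D3(BJ)/def2-SVP in the gas phase that comes to 12.1 kcal/mol. On the height of the climb, the blind forecast of 14.0 kcal/mol for the barrier in electronic energy above the reactant at its lowest located minimum at ωB97M-V/def2-TZVP//B3LYP-D3(BJ)/def2-SVP in the gas phase came out 1.9 kcal/mol too high, which counts as a hit.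

We now walk through the kinds of energy, starting from this bare electronic value. The next entry is a barrier in electronic energy with zero-point energy above the reactant at its lowest located minimum at ωB97M-V/def2-TZVP//B3LYP-D3(BJ)/def2-SVP in the gas phase that comes to 10.2 kcal/mol. For the same move, going from electronic energy to electronic energy with zero-point energy at B3LYP-D3(BJ)/def2-SVP in the gas phase lowers the barrier, counted from the reactant at its lowest located minimum, by 1.9 kcal/mol.

The enthalpy of activation is the heat content of the saddle point minus that of the reactant, with thermal motion counted on both sides.

Here we write down a barrier in enthalpy above the reactant at its lowest located minimum at ωB97M-V/def2-TZVP//B3LYP-D3(BJ)/def2-SVP in the gas phase that comes to 10.5 kcal/mol. Alongside it, going from electronic energy to enthalpy at B3LYP-D3(BJ)/def2-SVP in the gas phase lowers the barrier, counted from the reactant at its lowest located minimum, by 1.6 kcal/mol.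

Free energy comes next, as a barrier in free energy (harmonic, 1 atm) above the reactant at its lowest located minimum at ωB97M-V/def2-TZVP//B3LYP-D3(BJ)/def2-SVP in the gas phase that comes to 9.9 kcal/mol. In the same way, going from electronic energy to free energy (harmonic, 1 atm) at B3LYP-D3(BJ)/def2-SVP in the gas phase lowers the barrier, counted from the reactant at its lowest located minimum, by 2.2 kcal/mol. The low modes give us a barrier in free energy (low modes after Grimme, 1 atm) above the reactant at its lowest located minimum at ωB97M-V/def2-TZVP//B3LYP-D3(BJ)/def2-SVP in the gas phase that comes to 9.9 kcal/mol. The standard state gives us a barrier in free energy (harmonic, 1 M) above the reactant at its lowest located minimum at ωB97M-V/def2-TZVP//B3LYP-D3(BJ)/def2-SVP in the gas phase that comes to 9.9 kcal/mol. With both choices in place we have a barrier in free energy (low modes after Grimme, 1 M) above the reactant at its lowest located minimum at ωB97M-V/def2-TZVP//B3LYP-D3(BJ)/def2-SVP in the gas phase that comes to 9.9 kcal/mol.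

Now we keep the geometries and change the method: the barrier in electronic energy above the reactant at its lowest located minimum in the gas phase, always with the saddle point and the minima on both sides as optimised at B3LYP-D3(BJ)/def2-SVP, comes to 9.3 kcal/mol at B3LYP-D3(BJ)/def2-SVP, 11.1 kcal/mol at M06-2X/6-311+G(d,p), 11.8 kcal/mol at M06-2X/6-31G(d) and 12.1 kcal/mol at ωB97M-V/def2-TZVP. Set against B3LYP-D3(BJ)/def2-SVP, M06-2X/6-31G(d)//B3LYP-D3(BJ)/def2-SVP raises the barrier, counted from the reactant at its lowest located minimum, by 2.5 kcal/mol, both in electronic energy in the gas phase. Likewise, set against B3LYP-D3(BJ)/def2-SVP, M06-2X/6-311+G(d,p)//B3LYP-D3(BJ)/def2-SVP raises the barrier, counted from the reactant at its lowest located minimum, by 1.8 kcal/mol, both in electronic energy in the gas phase.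

That leaves the question of where the step leads. The path ends with a -37.2 kcal/mol reaction energy in electronic energy between the minima at the two ends of the path at ωB97M-V/def2-TZVP//B3LYP-D3(BJ)/def2-SVP in the gas phase. We also note a -34.9 kcal/mol reaction energy in electronic energy between the minima at the two ends of the path at B3LYP-D3(BJ)/def2-SVP in the gas phase. The separated products show a -35.4 kcal/mol reaction energy in electronic energy between the separate, relaxed molecules of the two sides at ωB97M-V/def2-TZVP//B3LYP-D3(BJ)/def2-SVP in the gas phase.

The blind forecast of -52.0 kcal/mol for the reaction energy in electronic energy between the separate, relaxed molecules of the two sides at ωB97M-V/def2-TZVP//B3LYP-D3(BJ)/def2-SVP in the gas phase came out 16.6 kcal/mol too low.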